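`C[C:5]#[N+:4][CH2-:7].N#CC[N:3]=[CH2:9]>>C[C:5]1=[N:4][CH2:7][N:3](CC#N)[CH2:9]1`

`[CH:5]#[N+:4][CH2-:7].N#CC[N:3]=[CH2:9]>>N#CC[N:3]1[CH2:7][N:4]=[CH:5][CH2:9]1`

Taken from left to right as drawn, the one reaction is a 1,3-dipolar cycloaddition of a nitrile ylide to an imine and so is the other.

Both reactions use one and the same imine: N3 is double-bonded to the methylene carbon C9, with a cyanomethyl group on N3. On the left-hand side of each reaction this imine stands beside a nitrile ylide, whose atoms are linked in the order C7, N4, C5, with C7 as its methylene carbon. On the right-hand side of each stands one molecule, a five-membered ring of C5, N4, C7, N3 and C9. Two bonds form, C5-C9 and C7-N3. No bond is gone outright: C9-N3 drops to a single bond, and the triple bond at C5 is drawn as a double bond in the ring. The one group that is changed sits on C5: the methyl member carries a methyl group there, the hydrogen member a hydrogen, on both sides of the reaction. C5 is itself an atom whose bonds change.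

Reactants and products keep their gas-phase structures, and the solvent model is applied to these in a single-point calculation; a difference of 1.0 kcal/mol or less is too close to call; above that, the lower reaction energy is the more negative or less positive one; for both members the reaction energy is taken between the separate, relaxed molecules of the two sides, right-hand side less left-hand side; neither the kind of energy nor the level changes: each number is an electronic reaction energy at B3LYP-D3(BJ)/def2-SVP.

In the gas phase, -66.3 kcal/mol is computed as the reaction energy of the methyl member, -64.2 kcal/mol as that of the hydrogen member; the methyl member's reaction energy is the lower of the two, by 2.1 kcal/mol.

In a conductor-like polarizable continuum model of acetonitrile the reaction energy of the methyl member is -66.0 kcal/mol and that of the hydrogen member -63.5 kcal/mol, so that the methyl member lies 2.5 kcal/mol lower.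

On paper, the hydrogen member's reaction forwards and the methyl member's backwards add up to an exchange, whose energy is the hydrogen member's reaction energy less the methyl member's.

The step from the gas phase to the conductor-like model of acetonitrile changes the reaction energy of the methyl member by +0.3 kcal/mol and that of the hydrogen member by +0.7 kcal/mol; the difference between the two changes by 0.4 kcal/mol, from +2.1 kcal/mol to +2.5 kcal/mol.

For this class the count runs over 41 pairs, which draw on 41 reactions: 0.4 kcal/mol is the median size of a difference's change, 1.6 kcal/mol that of a reaction energy's shift; in eight pairs out of ten the change is 0.8 kcal/mol or less; a lower member is named in the gas phase in 35 pairs; in the conductor-like model of acetonitrile that member stays lower in 35, gives way in none, and the call is too close in none; this pair is part of that count.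

For a pair of the class that was not counted, the difference in the gas phase is kept as the estimate in the conductor-like model of acetonitrile, with 0.8 kcal/mol either way covering eight cases out of ten; the lower member stays the lower in 35 of 35 pairs that can be ranked; single reaction energies are shifted at least twice as much, 1.6 kcal/mol against 0.4 kcal/mol in the median; the 0.8 kcal/mol reflects how the differences scatter, not how accurate the continuum model is.

In this pair the difference changes by 0.4 kcal/mol, within the rule's 0.8 kcal/mol; in the gas phase as in the conductor-like model of acetonitrile, the lower reaction energy belongs to the methyl member.

How often such an estimate holds was counted on some computed cases of the class; for further cases it may hold less often.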